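The starting material `C[O:4][C:1](=O)[N:9]1[O:2][CH2:5]1` is a three-membered ring of N9, O2 and C5. The ring nitrogen N9 carries a methyl carbamate group: N9 is bonded to the carbonyl carbon C1, and C1 holds the methoxy oxygen O4 besides its own carbonyl oxygen. C5 is a plain methylene with nothing but hydrogens on it.

The products are `[O:2]=[CH2:5]` and `C[O:4][N:9]=[C:1]=O`. Reading from one side to the other, the ring comes apart at both bonds to nitrogen: C5-N9 breaks and N9-O2 breaks. What remains of the ring is C5 and O2, and C5-O2 rises to a double bond, which gives formaldehyde. The nitrogen keeps C1, and N9-C1 rises to a double bond. The methoxy group changes its place: C1-O4 breaks and N9-O4 forms, so the methoxy oxygen moves from the carbonyl carbon to the neighbouring nitrogen. That makes four bonds made or broken as drawn, all in a single step, with a small ring opened and a group shifted across one bond.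

For anyone thinking of this as a way to lose formaldehyde, the questions are plain. How high is the climb to the saddle point? Where do the two fragments end up in energy against the ring? And how far does the answer move when the same structures are given to another level?

A word on the convention comes before the numbers: unless something else is named, an energy here is an electronic energy at B3LYP-D3(BJ)/def2-SVP in the gas phase, and a barrier is counted from the minimum at the reactant end of the path. For the step itself the calculation gives a barrier in electronic energy above the minimum at the reactant end of the path at B3LYP-D3(BJ)/def2-SVP in the gas phase that comes to 49.2 kcal/mol. On the product side it gives a reaction energy of 11.7 kcal/mol in electronic energy between the minima at the two ends of the path at B3LYP-D3(BJ)/def2-SVP in the gas phase.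

Now the same structures go to the next level. The calculation then gives a barrier in electronic energy above the minimum at the reactant end of the path at B3LYP/def2-SVP//B3LYP-D3(BJ)/def2-SVP in the gas phase that comes to 49.6 kcal/mol, and a reaction energy of 10.8 kcal/mol in electronic energy between the minima at the two ends of the path at B3LYP/def2-SVP//B3LYP-D3(BJ)/def2-SVP in the gas phase. Between these two levels, at B3LYP-D3(BJ)/def2-SVP, in electronic energy, the D3(BJ) dispersion term moves the barrier, counted from the minimum at the reactant end of the path, by 0.4 kcal/mol, which counts as about the same.

The remaining level gives a barrier in electronic energy above the minimum at the reactant end of the path at ωB97M-V/def2-TZVP//B3LYP-D3(BJ)/def2-SVP in the gas phase that comes to 52.9 kcal/mol. For the fragments against the ring it gives a reaction energy of 16.9 kcal/mol in electronic energy between the minima at the two ends of the path at ωB97M-V/def2-TZVP//B3LYP-D3(BJ)/def2-SVP in the gas phase. Set against the level of the geometry, in electronic energy in the gas phase, the change from B3LYP-D3(BJ)/def2-SVP to ωB97M-V/def2-TZVP//B3LYP-D3(BJ)/def2-SVP raises the barrier, counted from the minimum at the reactant end of the path, by 3.7 kcal/mol.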